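Notes on one step. What the forecaster could see: the structures and the list of bonds that change. What it could not see: any number from the calculation.

The step as drawn: `C/[C:2](=N/N)[O:1][C:3](=O)[NH:7]N>>C/[C:2](=N/N)[NH:7]N.O=[C:3]=[O:1]`. Reading the left side, O1 bridges C2 and C3. C2 carries the methyl group and a double bond to a nitrogen that bears an amino group. C3 carries a carbonyl oxygen and N7, and N7 bears an amino group of its own. Reading the right side, N7 now sits on C2, and C3 has gone off with O1 and the carbonyl oxygen as carbon dioxide. So N7-C2 forms, C2-O1 breaks, N7-C3 breaks, and C3-O1 rises to a double bond. The reacting atoms C2, O1, C3 and N7 form a ring of four atoms at the transition state.

The forecaster reasoned that three bonds reorganising at once in so small a ring should be intrinsically costly. It reasoned that the forming N7-C2 bond and the breaking C2-O1 bond would have to share a small angle at C2. The forecaster expected some help from the groups. The imine nitrogen on C2 should accept electron density as N7 adds. The amino neighbour on N7 should raise its nucleophilicity. The forecaster thought that the departure of carbon dioxide would give a strong pull and would ease the N7-C3 cleavage once N7 had begun to bond to C2. The forecaster mistakenly counted a loss of conjugation between O1 and the carbonyl at C3 against the shift; it is N7, not O1, that loses its conjugation with that carbonyl. The forecaster concluded that a barrier height could be set from this balance. It expected C2-O1 to be stretched from its single-bond value at the transition state, and it expected N7-C2 to be partly formed. The forecaster reasoned that bond breaking and bond making would be comparably advanced, and it concluded that the transition state would be central.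

Now the calculation, beginning with the height of the climb. The level is ωB97M-V/def2-TZVP//B3LYP-D3(BJ)/def2-SVP in the gas phase and the energies are given in electronic energy, unless something else is named; a barrier is counted from the minimum at the reactant end of the path. The climb comes out as a 48.1 kcal/mol barrier in electronic energy above the minimum at the reactant end of the path at ωB97M-V/def2-TZVP//B3LYP-D3(BJ)/def2-SVP in the gas phase. The blind forecast of 38.0 kcal/mol for the barrier in electronic energy above the minimum at the reactant end of the path at ωB97M-V/def2-TZVP//B3LYP-D3(BJ)/def2-SVP in the gas phase came out 10.1 kcal/mol too low. For the step as a whole the balance is a reaction energy in electronic energy between the minima at the two ends of the path at ωB97M-V/def2-TZVP//B3LYP-D3(BJ)/def2-SVP in the gas phase that comes to -13.4 kcal/mol.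

Now the lengths, beginning with the bond that breaks at C2. The optimised structures have C2-O1 measuring 1.40 Å at the reactant end of the path and then C2-O1 measuring 1.99 Å at the transition state. The forecast of 1.85 Å for C2-O1 came out 0.14 Å too short, which counts as a hit. The new bond ends up with N7-C2 measuring 1.42 Å at the product end of the path, and the saddle point has N7-C2 measuring 2.06 Å at the transition state. The forecast of 1.75 Å for N7-C2 came out 0.31 Å too short. The bond that N7 gives up has N7-C3 measuring 1.38 Å at the reactant end of the path and then N7-C3 measuring 1.52 Å at the transition state.

Next come the electrons. By bond order is meant the Wiberg bond order in the IAO basis, by charge the IAO charge, at B3LYP-D3(BJ)/def2-SVP. The saddle point carries an N7-C2 bond order of 0.33 at the transition state, a C2-O1 bond order of 0.30 and an N7-C3 bond order of 0.81. Between C3 and O1 stands a C3-O1 bond order of 1.39. On the oxygen the calculation has a charge of -0.36 e on O1 at the reactant end of the path and then a charge of -0.49 e on O1 at the transition state. On the carbon that receives N7 it has a charge of 0.27 e on C2 at the reactant end of the path and then a charge of 0.31 e on C2 at the transition state.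

The motion across the barrier is a single mode, with a single imaginary frequency of 457i cm-1. Of the stretching of the three forming and breaking bonds in the imaginary mode, C2-O1 makes up 49%. Of the stretching of the three forming and breaking bonds in the imaginary mode, N7-C2 makes up 46%. The path runs in one stage, and along the path C2-O1 changes before N7-C3.

Last question: how far has each bond come at the saddle point? C2-O1 has made 68% of its change in bond order at the transition state. N7-C2 has made 31% of its change in bond order. N7-C3 has made 29% of its change in bond order. Against the guess that breaking and making would be comparably advanced, the breaking of C2-O1 runs ahead of the making of N7-C2. The three forming and breaking bonds have made 42% of their change in bond order on average. The blind forecast that the transition state would be central holds: this is a central transition state.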